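`O=[C:5]([N:6]=[N+:8]=[N-:7])[CH2:1]Cl`

Chlorine sits on C1, a methylene carbon, and C1 is joined to the carbonyl carbon C5, which also carries the azide group through N6. Drawn out, the reaction is `O=[C:5]([N:6]=[N+:8]=[N-:7])[CH2:1]Cl>>[N:7]#[N:8].O=[C:5]=[N:6][CH2:1]Cl`. As drawn, from left to right, this step is a Curtius rearrangement.

The reactant is chloroacetyl azide, one small molecule with a chain of three nitrogens running N6, N8, N7. N6 is bonded to C5 and to N8. N8 carries the formal plus charge, and N7, at the end of the chain, carries the formal minus charge. C5 bears three partners: its oxygen through a double bond, and N6 and C1 through single bonds. C1 bears the chlorine and two hydrogens, and N6 bears no hydrogen.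

One molecule goes in and two come out, and neither product carries a formal charge as drawn. Two bonds break, C1-C5 and N6-N8, and one bond forms, C1-N6. The break at N6-N8 cuts the nitrogen chain: N8 and N7 come away as dinitrogen, and N8-N7 rises to a triple bond. The break at C1-C5 parts the chlorine-bearing carbon from the carbonyl carbon, and the new bond C1-N6 joins that same carbon to the nitrogen that stays on C5. The carbon-oxygen double bond at C5 is drawn the same on both sides, and so are the chlorine and the two hydrogens on C1. C5-N6 rises to a double bond, which leaves C5 with two partners, oxygen and N6, each doubly bonded: the other product is chloromethyl isocyanate.

Counted from the reactant at its lowest located minimum; in this class one molecule passes through the saddle point; all at B3LYP-D3(BJ)/def2-SVP, geometries and harmonic frequencies too, as an ideal gas at 298.15 K and 1 atm. The Gibbs free energy of activation is the electronic barrier plus the changes in zero-point energy and thermal enthalpy, plus the entropy term, which is minus the temperature times the change in entropy. The barrier goes from 36.7 kcal/mol in electronic energy to 33.3 kcal/mol in free energy: by -3.4 kcal/mol. By itself the entropy term is -0.8 kcal/mol: on one molecule's way to the saddle point, translation and nearly all rotation stay as they were. In the 220 reactions counted for this class the median correction is -3.6 kcal/mol, four in five from -4.9 kcal/mol to -3.1 kcal/mol; here it lies inside that range. A margin of 1.3 kcal/mol around the electronic barrier less 3.6 kcal/mol took in at least four in five of these reactions: keep it for a further reaction. Here: 33.1 kcal/mol with the median correction, 33.3 kcal/mol by the calculation: 0.2 kcal/mol apart, inside the margin. B3LYP-D3(BJ)/def2-SVP puts this step's electronic barrier too high: on the same geometries ωB97M-V/def2-TZVP gives 28.2 kcal/mol.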